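`C[C@@]1(C(F)(F)F)C[C@H:2]2[C:6](=O)[O:5][C@@H:8]1[CH:7]=[CH:3]2`

We look at what stands around the reacting atoms. C8 carries the oxygen O5 and sits directly on the quaternary carbon that bears the methyl group and the trifluoromethyl group. C2 carries the carbonyl carbon C6 and sits next to a methylene group, which links it to that same quaternary carbon. The carbonyl carbon and O5 bridge C2 and C8 on one side, and the double bond C3-C7 joins them on the other, with C3 on C2 and C7 on C8.

Written out, the step is `C[C@@]1(C(F)(F)F)C[C@H:2]2[C:6](=O)[O:5][C@@H:8]1[CH:7]=[CH:3]2>>O=[C:6]=[O:5].C[C@@]1(C(F)(F)F)C[CH:2]=[CH:3][CH:7]=[CH:8]1`. The step drawn here, read from left to right, is a retro-Diels-Alder loss of carbon dioxide from the bicyclic adduct of a 2-pyrone and an alkene. Reading the drawing, C2-C6 breaks and C8-O5 breaks. C2-C3 rises to a double bond, C7-C8 rises to a double bond, C6-O5 rises to a double bond, and C3-C7 drops to a single bond.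

What height should we pencil in? The forecaster reasoned that the ring frame would hold the breaking bonds in a geometry suited to a six-electron reorganization. It thought that the trifluoromethyl group would slightly disfavour positive character at C8, while its size might ease release of the bridge. The forecaster judged that these two effects would roughly cancel. The forecaster also expected a clearly downhill step. It mistakenly counted two new pi bonds in the very stable carbon dioxide, where only the C6-O5 pi bond is new, and reasoned that they should outweigh the two single bonds broken. Release of the tight bridge and a conjugated diene in the ring should add to that drive.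

Before we put an energy on the board, energies are given in electronic energy at ωB97M-V/def2-TZVP//B3LYP-D3(BJ)/def2-SVP in the gas phase and a barrier is counted from the reactant at its lowest located minimum, unless something else is named. The calculation gives a 39.3 kcal/mol barrier above the reactant at its lowest located minimum, in electronic energy at ωB97M-V/def2-TZVP//B3LYP-D3(BJ)/def2-SVP in the gas phase. The blind forecast of 32.0 kcal/mol for the barrier in electronic energy above the reactant at its lowest located minimum at ωB97M-V/def2-TZVP//B3LYP-D3(BJ)/def2-SVP in the gas phase was 7.3 kcal/mol too low.

We now walk through the other kinds of energy. Next on the board stands a 36.8 kcal/mol barrier above the reactant at its lowest located minimum, in electronic energy with zero-point energy at ωB97M-V/def2-TZVP//B3LYP-D3(BJ)/def2-SVP in the gas phase. Then comes a 37.1 kcal/mol barrier above the reactant at its lowest located minimum, in enthalpy at ωB97M-V/def2-TZVP//B3LYP-D3(BJ)/def2-SVP in the gas phase. Beneath it we write a 36.5 kcal/mol barrier above the reactant at its lowest located minimum, in free energy (harmonic, 1 atm) at ωB97M-V/def2-TZVP//B3LYP-D3(BJ)/def2-SVP in the gas phase.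

The treatment of low modes after Grimme places each vibration's entropy between that of a harmonic oscillator and that of a free rotor, closer to the rotor the softer the vibration, while zero-point energy and enthalpy stay harmonic. With that treatment we arrive at a 36.4 kcal/mol barrier above the reactant at its lowest located minimum, in free energy (low modes after Grimme, 1 atm) at ωB97M-V/def2-TZVP//B3LYP-D3(BJ)/def2-SVP in the gas phase. The standard state is the remaining entry. Here the board carries a 36.5 kcal/mol barrier above the reactant at its lowest located minimum, in free energy (harmonic, 1 M) at ωB97M-V/def2-TZVP//B3LYP-D3(BJ)/def2-SVP in the gas phase and a 36.4 kcal/mol barrier above the reactant at its lowest located minimum, in free energy (low modes after Grimme, 1 M) at ωB97M-V/def2-TZVP//B3LYP-D3(BJ)/def2-SVP in the gas phase.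

Now to where the step leads. We write a reaction energy that comes to -9.4 kcal/mol between the minima at the two ends of the path, in electronic energy at B3LYP-D3(BJ)/def2-SVP in the gas phase. We also note a reaction energy that comes to -6.7 kcal/mol between the minima at the two ends of the path, in electronic energy at ωB97M-V/def2-TZVP//B3LYP-D3(BJ)/def2-SVP in the gas phase. The step delivers a reaction energy that comes to -4.3 kcal/mol between the separate, relaxed molecules of the two sides, in electronic energy at ωB97M-V/def2-TZVP//B3LYP-D3(BJ)/def2-SVP in the gas phase. The blind forecast of -18.0 kcal/mol for the reaction energy in electronic energy between the separate, relaxed molecules of the two sides at ωB97M-V/def2-TZVP//B3LYP-D3(BJ)/def2-SVP in the gas phase was 13.7 kcal/mol too low.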